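Bonds to make and break, from the drawing `C=CC[N+:7](=[CH2:9])[O-:6].FC(F)(F)[CH:5]=[CH2:3]>>C=CC[N:7]1[CH2:9][C@H:5](C(F)(F)F)[CH2:3][O:6]1`: C9-C5 and O6-C3 form, while C9-N7 drops to a single bond and C5-C3 drops to a single bond, and no pair of atoms comes apart outright. As drawn, from left to right, this step is a 1,3-dipolar cycloaddition of a nitrone to an alkene.

Left side, two molecules. In the nitrone, N7 is the middle atom of the dipole and carries the formal plus charge. It has a double bond to C9, a methylene carbon, and a single bond to O6, which carries the formal minus charge. An allyl group sits on N7 as its third substituent. In the alkene, C5 bears one hydrogen and a trifluoromethyl group, and C3 is the methylene end.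

Right side, one molecule with no formal charges. Its five-membered ring runs N7, C9, C5, C3, O6 and back to N7, with one nitrogen, one oxygen and three carbons. C9 and C3 are ring methylene carbons, C9 bonded to N7 and C3 bonded to O6. C5 keeps its hydrogen and its trifluoromethyl group and is the product's one stereocentre, drawn with a definite configuration.

The geometries come from B3LYP-D3(BJ)/def2-SVP and stay the same at both levels; the energies are electronic, in the gas phase; reaction energies are differences between the separate, relaxed molecules of the two sides. For this step the calculation gives a reaction energy of -35.1 kcal/mol at B3LYP-D3(BJ)/def2-SVP and of -37.6 kcal/mol at ωB97M-V/def2-TZVP; the shift is -2.5 kcal/mol. Within the class, over 482 counted steps, the shift has its median at -3.8 kcal/mol; -6.0 kcal/mol to -2.4 kcal/mol holds eight of ten; this step, one of those counted, lies inside that span. As to a further step of the class, its reaction energy at B3LYP-D3(BJ)/def2-SVP less 3.8 kcal/mol stands for the one at ωB97M-V/def2-TZVP, with a margin of 2.2 kcal/mol, that span's farthest reach from its median; the margin is on the shift between the two levels alone, not on how accurate either level is. On this step: -35.1 kcal/mol less 3.8 kcal/mol gives -38.9 kcal/mol; the value computed at ωB97M-V/def2-TZVP is -37.6 kcal/mol, 1.3 kcal/mol away, inside the margin.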